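`[CH:1]#[N+:6][NH-:2].C[Si](C)(C)O[CH:8]=[CH2:3]`

Look at the two structures with me, the way the forecaster did. The forecaster thought at once of a three-atom unit adding across a carbon-carbon double bond to close a five-membered ring. It reasoned that nothing has to break outright, and that the step should therefore release a great deal of energy. From that the forecaster concluded that the saddle point should lie on the reactant side of the path.

What about the two new bonds? The forecaster reasoned that the silyloxy group on C8 would push electron density onto C3. It pictured C1 as the electrophilic end of the three-atom unit and N2 as its nucleophilic end. The contact of C1 with C3 was expected to be the electronically stronger one. The contact of N2 with C8 would, to the forecaster, have to join two atoms that each carry plenty of electron density, but that premise is mistaken, as the oxygen-bearing C8 is the electron-poorer end of the double bond. The forecaster inferred that the carbon-carbon distance should be the shorter of the two at the saddle point, and that the nitrogen-carbon distance should be clearly stretched beyond it.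

And the height of the barrier? The forecaster assumed that the electronic part would be small. It argued that bringing two molecules together should add an entropy cost on top, and it guessed the free-energy barrier from the two contributions.

Now to the calculation. You need names for the two molecules: partner A is `[CH:1]#[N+:6][NH-:2]`, which bears C1, N2 and N6, and partner B is `[CH2:3]=[CH:8]O[Si](C)(C)C`, which bears C3 and C8. The whole step, with its labels, is `[CH:1]#[N+:6][NH-:2].C[Si](C)(C)O[CH:8]=[CH2:3]>>C[Si](C)(C)O[C@@H:8]1[NH:2][N:6]=[CH:1][CH2:3]1`. As drawn, C1-C3 forms and N2-C8 forms, and the reacting atoms make a ring of five atoms at the transition state.

Where do the two partners stand at the saddle point? The optimised structure has C1-C3 at 2.22 Å at the transition state. On this carbon-carbon distance, the forecast of 2.20 Å for C1-C3 was 0.02 Å too short, which counts as a hit. The other contact comes out as N2-C8 at 2.66 Å. The forecast of 2.55 Å for N2-C8 was 0.11 Å too short, which counts as a hit. For scale, the finished ring has C1-C3 at 1.51 Å at the product end of the path and N2-C8 at 1.46 Å.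

How far have the bonds come by then? A word on terms: by bond order is meant the Wiberg bond order in the IAO basis, by charge the IAO charge, at B3LYP-D3(BJ)/def2-SVP. In the calculation C1-C3 has made 29% of its change in bond order at the transition state, and N2-C8 has made 15% of its change in bond order. You can also take the two in one figure: on average the two forming bonds stand at 22% of their change in bond order. As to the position of the saddle point on the path, the blind forecast that the transition state would be early holds: the transition state is early.

That leaves the energies. Here is the convention for them: what follows is free energy (low modes after Grimme, 1 M) at ωB97M-V/def2-TZVP on geometries from B3LYP-D3(BJ)/def2-SVP in the gas phase wherever nothing else is named, with each barrier counted from the separated molecules. What does the electronic part look like? Splitting it between the two molecules, the 12.3 kcal/mol of electronic energy to distort partner A, the 3.4 kcal/mol of electronic energy to distort partner B and the electronic interaction energy of -12.0 kcal/mol between them add up to the barrier of 3.7 kcal/mol in electronic energy above the separated molecules at B3LYP-D3(BJ)/def2-SVP in the gas phase. The step as a whole has a reaction energy of -53.1 kcal/mol in free energy (low modes after Grimme, 1 M) between the separate, relaxed molecules of the two sides at ωB97M-V/def2-TZVP//B3LYP-D3(BJ)/def2-SVP in the gas phase. How high is the climb in free energy? The computed answer is a barrier of 19.8 kcal/mol in free energy (low modes after Grimme, 1 M) above the separated molecules at ωB97M-V/def2-TZVP//B3LYP-D3(BJ)/def2-SVP in the gas phase. Set against this value, the blind forecast of 17.0 kcal/mol for the barrier in free energy (low modes after Grimme, 1 M) above the separated molecules at ωB97M-V/def2-TZVP//B3LYP-D3(BJ)/def2-SVP in the gas phase was 2.8 kcal/mol too low.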